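`C=CC[N+:7](=[CH2:1])[O-:8].C/[CH:2]=[CH:5]/CO>>C=CC[N:7]1[CH2:1][C@@H:5](CO)[C@H:2](C)[O:8]1`

`C=CC[N+:7](=[CH2:1])[O-:8].CO/[CH:5]=[CH:2]/C>>C=CC[N:7]1[CH2:1][C@@H:5](OC)[C@H:2](C)[O:8]1`

The two reactions drawn here belong to one class: read from left to right, each is a 1,3-dipolar cycloaddition of a nitrone to an alkene.

The single change between the two structures stands on C5: the hydroxymethyl member carries a hydroxymethyl group there, joined through its carbon, and the methoxy member carries a methoxy group, joined through its oxygen. Everything else is common to both. The nitrone is the same molecule in each reaction: N7, with a formal positive charge, is double-bonded to the methylene carbon C1 and single-bonded to O8, which has a formal negative charge, and it also bears an allyl group whose own double bond stays untouched in the drawing. The alkene partner has the double bond C5-C2, with a methyl group on C2. In both reactions the new bond C1-C5 forms and the new bond O8-C2 forms. C1-N7 drops to a single bond, and C5-C2 drops to a single bond. C5 is thus a reacting atom: the changed group stands directly on the carbon that takes up the new bond to C1. Each product is a neutral five-membered ring of N7, C1, C5, C2 and O8, which keeps the allyl group on N7 and the methyl group on C2.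

No structure is optimised anew for either level: the geometries are those of B3LYP-D3(BJ)/def2-SVP; a gap is called only where it is larger than 1.0 kcal/mol; electronic energy and the gas phase apply to every barrier here; either member's barrier starts from the separated molecules. The members are compared by their endo transition states, and the exo ones are left out. Endo and exo go by the alkene's methyl group here, and not by the group that is varied.

The hydroxymethyl member comes to a barrier of 16.4 kcal/mol at B3LYP/def2-SVP, the methoxy member to one of 22.0 kcal/mol; the gap is 5.6 kcal/mol, and the lower barrier is the hydroxymethyl member's.

At B3LYP-D3(BJ)/def2-SVP the barrier is 8.0 kcal/mol for the hydroxymethyl member and 13.9 kcal/mol for the methoxy member: the hydroxymethyl member has the lower barrier, by 5.9 kcal/mol.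

From B3LYP/def2-SVP to B3LYP-D3(BJ)/def2-SVP the hydroxymethyl member's barrier moves by -8.4 kcal/mol and the methoxy member's by -8.1 kcal/mol; the methoxy member's barrier less the hydroxymethyl member's makes a gap of +5.6 kcal/mol before the change and of +5.9 kcal/mol after, a move of 0.3 kcal/mol.

Among 211 counted pairs that 286 reactions of the class form, a gap moves by 0.5 kcal/mol in the median where a barrier moves by 8.6 kcal/mol (sizes alone), and by 1.0 kcal/mol or less in eight pairs of ten; of the 134 pairs whose gap is called at B3LYP/def2-SVP, the order at B3LYP-D3(BJ)/def2-SVP is the same in 121, the reverse in none and too close to call in 13; the count takes in this pair too.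

If a further pair of this class is in question, the gap at B3LYP-D3(BJ)/def2-SVP is usually found within 1.0 kcal/mol of the gap at B3LYP/def2-SVP; a single barrier is another matter: its median move, 8.6 kcal/mol, is at least twice the gap's, 0.5 kcal/mol; none of these numbers says how accurate either level is.

This pair's own move of the gap, 0.3 kcal/mol, lies within the 1.0 kcal/mol that covers eight cases of ten; and the order stands: the lower barrier is the hydroxymethyl member's at B3LYP/def2-SVP and at B3LYP-D3(BJ)/def2-SVP.

How often such an estimate holds was counted on some computed cases of the class; for further cases it may hold less often.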